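The forecaster had the drawn structures, the list of bonds that change, the level and the medium, and it had no number from any calculation. The reaction as drawn is `C[CH:7](C)[CH3:4].[H]/[N:8]=[CH:1]/N>>C[C:7](C)=[CH2:4].N[CH2:1][NH2:8]`. Partner A is `C[CH:7](C)[CH3:4]`, which bears H4, C4, H7 and C7, and partner B is `[H]/[N:8]=[CH:1]/N`, which bears C1 and N8.

What must change can be read off the drawing. Partner A gives up one hydrogen from its central carbon C7 and one from the methyl carbon C4, and partner B receives them at C1 and N8. Two bonds form, H7-C1 and H4-N8. Two bonds break, C7-H7 and C4-H4. C7-C4 rises to a double bond, C1-N8 drops to a single bond, and the reacting atoms form a ring of six atoms.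

What price should such a step carry? The forecaster reasoned that the carbon-hydrogen bonds of a saturated alkane were strong and unpolarised, so the donor side should be costly. It reasoned that C7-H7 would be the weaker of the pair, while C4-H4 would be an ordinary strong primary bond. The forecaster thought the imine better matched, with N8 the natural site for H4 and C1 the natural site for H7. It expected the swap of an alkane for an alkene to cost more than saturating the imine could repay. The forecaster judged the barrier from this balance and named a figure.

What should the transition state look like? It expected a synchronous transfer with a mild energy balance, and it concluded that the transition state should be central. The forecaster expected H7-C1 and H4-N8 to be stretched beyond their final lengths at that point, and it guessed a length for each.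

What do the forming bonds measure? On the carbon side of the imine, the calculation finds H7-C1 measuring 1.40 Å at the transition state, with H7-C1 measuring 1.11 Å at the product end of the path. The blind forecast of 1.45 Å for H7-C1 at the transition state came out 0.05 Å too long, which counts as a hit. On the nitrogen side, the optimised geometry has H4-N8 measuring 1.18 Å, with H4-N8 measuring 1.02 Å at the product end of the path. The blind forecast of 1.35 Å for H4-N8 at the transition state came out 0.17 Å too long.

And the two bonds that break? Partner A starts with C7-H7 measuring 1.11 Å at the reactant end of the path and C4-H4 measuring 1.10 Å. C4-H4 at the transition state, 1.54 Å, is longer than C7-H7, 1.33 Å.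

How far have the bonds come? Here the charges are IAO charges and the bond orders are of Wiberg's kind, in the IAO basis, at B3LYP-D3(BJ)/def2-SVP. Among the bonds to the moving hydrogens, the bond order of H4-N8 at the transition state, 0.60, is larger than that of H7-C1, 0.44. On partner A, the bond order of C4-H4 at the transition state, 0.33, is smaller than that of C7-H7, 0.49. The two heavy-atom bonds of the ring carry C7-C4 with a bond order of 1.32 at the transition state and C1-N8 with a bond order of 1.29. On average the four forming and breaking bonds stand at 56% of their change in bond order. The blind forecast that the transition state would be central holds: the saddle point is central. Along the path the bonds change in one stage.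

What has happened to the charge by then? Partner A has given up 0.08 e of charge at the transition state, and partner B has taken up 0.08 e of charge at the transition state.

Which orbital pair lies closer? Partner A has the HOMO of partner A at -8.7 eV at B3LYP-D3(BJ)/def2-SVP and the LUMO of partner A at 1.4 eV at B3LYP-D3(BJ)/def2-SVP. Partner B has the HOMO of partner B at -6.4 eV at B3LYP-D3(BJ)/def2-SVP and the LUMO of partner B at 1.1 eV at B3LYP-D3(BJ)/def2-SVP. The gap from the HOMO of partner A to the LUMO of partner B at B3LYP-D3(BJ)/def2-SVP, 9.8 eV, is larger than the gap from the HOMO of partner B to the LUMO of partner A at B3LYP-D3(BJ)/def2-SVP, 7.8 eV.

What does reshaping the two molecules cost? What follows is electronic energy at ωB97M-V/def2-TZVP on geometries from B3LYP-D3(BJ)/def2-SVP in the gas phase wherever nothing else is named, with each barrier counted from the complex of the two partners. The electronic distortion energy of partner B at B3LYP-D3(BJ)/def2-SVP in the gas phase, 15.7 kcal/mol, is smaller than that of partner A, 64.2 kcal/mol. Once distorted, the partners meet with an electronic interaction energy of -29.7 kcal/mol between the two distorted partners at the transition state at B3LYP-D3(BJ)/def2-SVP in the gas phase.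

How much energy separates the two ends of the path, and how high is the pass between them? The calculation places a 14.8 kcal/mol reaction energy in electronic energy between the minima at the two ends of the path at ωB97M-V/def2-TZVP//B3LYP-D3(BJ)/def2-SVP in the gas phase on this step. For the pass, the barrier in electronic energy above the complex of the two partners in the gas phase, always with the saddle point and the minima on both sides as optimised at B3LYP-D3(BJ)/def2-SVP, comes to 54.8 kcal/mol at B3LYP-D3(BJ)/def2-SVP, 59.5 kcal/mol at M06-2X/def2-TZVP and 61.4 kcal/mol at ωB97M-V/def2-TZVP. The blind forecast of 48.0 kcal/mol for the barrier in electronic energy above the complex of the two partners at ωB97M-V/def2-TZVP//B3LYP-D3(BJ)/def2-SVP in the gas phase came out 13.4 kcal/mol too low.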